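Which bonds have to be made and broken between the labelled atoms in `N#C[C:7]1(C#N)[CH2:5][N:8]1c1cccc(Cl)c1>>N#C[C-:7](C#N)[N+:8](c1cccc(Cl)c1)=[CH2:5]`, and what does the calculation give for the barrier of this step? The step drawn here, read from left to right, is a ring opening of an aziridine to an azomethine ylide.

One bond has to be broken, C7-C5, and no new bond has to be made between atoms that stand apart in the reactant; the other change is at N8-C5, which rises to a double bond. The reactant is a single neutral molecule with a three-membered ring made up of C7, C5 and N8. C7 bears two cyano groups and no hydrogen. C5 is the methylene carbon of the ring and bears two hydrogens. N8 is the ring nitrogen; it bears no hydrogen, and its third substituent is a phenyl ring with a chlorine atom at the meta position. The third ring bond, joining N8 to C7, is drawn single on both sides of the arrow. The two cyano groups and the chlorophenyl ring are also drawn alike on both sides, and both hydrogens remain on C5. Nothing enters or leaves, so reactant and product are isomers. The product is an open chain of C5, N8 and C7, and the chlorophenyl ring is the one ring left in it. New in it are the double bond between N8 and C5, which makes C5 a terminal methylene end, a formal positive charge on N8 and a formal negative charge on C7.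

On geometries from B3LYP-D3(BJ)/def2-SVP throughout: electronic energies in the gas phase, with barriers from the reactant at its lowest located minimum. Between B3LYP-D3(BJ)/def2-SVP and ωB97M-V/def2-TZVP this step's barrier moves by +8.1 kcal/mol: from 24.7 kcal/mol to 32.8 kcal/mol. Its class, 57 steps computed alike, has a median of +8.1 kcal/mol for that change, with eight of ten from +7.3 kcal/mol to +8.3 kcal/mol: this step lies inside that span. What to allow for on a next step of this class computed alike: 0.8 kcal/mol around the barrier at B3LYP-D3(BJ)/def2-SVP with the class's median added, as in eight of ten or more of these steps. Held against this step: the sum, 32.8 kcal/mol, lies 0.0 kcal/mol from the barrier at ωB97M-V/def2-TZVP, 32.8 kcal/mol: inside the allowance.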